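Student: How does this five-membered ring come apart into an alkyne and a three-membered ring, and where along the way does the energy peak?

Tutor: Start with the drawn reactant, `C[c:3]1[o:5][nH][c:1](=O)[c:4]1N`. It is a ring of five atoms. C3 carries a methyl group and is bonded to the ring oxygen O5. C4 carries an amino group and sits between C3 and C1. C1 is the carbonyl carbon, and it is bonded to the ring nitrogen, which bears a hydrogen and is itself bonded to O5. The products are `C[C:3]#[C:4]N` and `O=[C:1]1N[O:5]1`. Reading one side against the other, the bond C1-C4 breaks, the bond C3-O5 breaks, and the bond C1-O5 forms. The new bond closes a ring of three atoms made of C1, the nitrogen and O5. C3 and C4 leave as the two carbons of a triple bond, still holding the methyl and the amino group. The four reacting atoms C1, C4, C3 and O5 form a ring of four atoms at the transition state.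

What would one expect from the structures alone? A forecaster reasoned that a flat conjugated heterocycle would be traded for a very small ring with two heteroatoms and a carbonyl group. It reasoned that the amino group could help the alkyne somewhat but could not offset that cost. The forecaster expected the barrier to stand above those of ordinary pericyclic fragmentations. The forecaster reasoned that so costly a step should have a transition state resembling the products. On the sequence, it thought that O5 would have to detach from C3 to reach C1, so that the tie of O5 to C3 should weaken ahead of the new one. It expected one passage through one transition state, with no intermediate on the way.

Now follow the path. Two conventions come in here: barriers are counted from the minimum at the reactant end of the path; unless something else is named they are given in electronic energy, in the gas phase, at B3LYP-D3(BJ)/def2-SVP, and bond orders are Wiberg bond orders in the IAO basis.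

Look at where O5 stands relative to C3 and to C1 near the reactant end of the stretch: at 1% of the stretch of the path in which the bonds change the electronic energy at B3LYP-D3(BJ)/def2-SVP in the gas phase is 38.4 kcal/mol above the minimum at the reactant end of the path, with C1-O5 at 2.07 Å (bond order 0.04), C1-C4 at 1.50 Å (0.95), C3-O5 at 1.43 Å (0.95).

Next, watch the same three contacts at the top of the profile. There, at 66% of that stretch the energy is 106.8 kcal/mol, with C1-O5 at 1.48 Å (bond order 0.72), C1-C4 at 1.66 Å (0.65), C3-O5 at 2.30 Å (0.14). On the position of that point, the blind forecast that the transition state would be late holds: judged by how far the bond changes have come, the transition state is late.

How high is the top? The calculation gives a barrier of 106.8 kcal/mol in electronic energy above the minimum at the reactant end of the path at B3LYP-D3(BJ)/def2-SVP in the gas phase. With the second functional on the same geometries it gives a barrier of 105.4 kcal/mol in electronic energy above the minimum at the reactant end of the path at ωB97M-V/def2-TZVP//B3LYP-D3(BJ)/def2-SVP in the gas phase. On the height, the blind forecast of 72.0 kcal/mol for the barrier in electronic energy above the minimum at the reactant end of the path at B3LYP-D3(BJ)/def2-SVP in the gas phase came out 34.8 kcal/mol too low.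

Do the bonds change one after the other? For the carbon-carbon bond the calculation is clear: along the path C3-O5 changes before C1-C4, and along the path C1-C4 lags behind C1-O5. For the two bonds at oxygen, the blind forecast that C3-O5 would change before C1-O5 along the path has the numbers leaning in its favour: they put C3-O5 ahead, though not by enough on every measure for a firm call.

As for the number of passages, the forecast that the path would run in one stage holds: the path has a single stage.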